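A: The forecaster saw the drawn structures and the bonds that change, and no computed number at all. The reaction as drawn is `c1c(ccc(S(=O)(NC(=O)[C@H]2[C@H]3[C@H](O)[C@H](O)[C@@H]([C@@H]2[C@@:11]([NH+:2]2CCCC2)([O-:4])OCC(F)(F)F)CC3)=O)c1)C.[nH:7]1[c:6](cccc1)=[O:3]>>C1[N:2](CCC1)[C@:11](OCC(F)(F)F)([C@@H]1[C@H]([C@@H]2CC[C@H]1[C@H]([C@H]2O)O)C(NS(c1ccc(cc1)C)(=O)=O)=O)[OH:4].c1[c:6]([OH:3])[n:7]ccc1`

B: What can anyone read off that drawing?

A: C11 carries O4 with a negative formal charge, the oxygen of the trifluoroethoxy group, and N2 of a five-membered ring. N2 has a positive formal charge and bears H2. In the pyridone, N7 bears H7 and C6 bears O3. In the products the former H7 is bonded to O4 and the former H2 to O3. Two bonds form, O4-H7 and H2-O3, and two break, N2-H2 and N7-H7. In kind, the step is a proton relay by way of 2-pyridone that turns a zwitterionic tetrahedral adduct into the neutral form.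

B: What did the forecaster make of those structures?

A: The forecaster pictured the pyridone as a shuttle working on both charged ends of the adduct. It expected both weak contacts between the pyridone and the adduct to be short in the reactant. It reasoned that the barrier would be mostly the cost of compressing those two contacts and moving the protons.

B: And the lengths of the bonds to hydrogen?

A: The forecaster reasoned that the alkoxide would pull H7 first, because N7-H7 should be stretched in the reactant. It expected N7-H7 to be well elongated at the transition state and H7 to have moved largely towards O4. H2 was expected to stay nearer N2 than O3. The forecaster also expected a short contact to O3, drawn by negative charge that should develop on that oxygen.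

B: Now the calculation. What kind is it?

A: OrbMol v2 (a neural network potential) gave the structures and energies. The zero is the minimum on the reactant side, with gas-phase electronic energy; at the start of the path the molecules form a single complex.

B: What is the barrier?

A: The calculation gives a 6.8 kcal/mol barrier. The blind forecast of 3.0 kcal/mol for the barrier lies 3.8 kcal/mol under the calculated value. Just one starting conformer and arrangement of the partners was followed.

B: And the energy of the whole step?

A: Next comes a reaction energy that comes to -0.2 kcal/mol between the path's two minima, with the products still together as one complex.

B: Take H2 now, between N2 and O3.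

A: Around N2 the computed structures show N2-H2 at 1.05 Å at the start of the path and N2-H2 at 1.14 Å in the transition state. At O3 the optimised geometries give H2-O3 at 1.00 Å at the path's product end and H2-O3 at 1.37 Å in the transition state. The forecast of 1.40 Å for H2-O3 is 0.03 Å longer than the calculated value.

B: What does the bonding look like at the saddle point?

A: Wiberg bond orders were computed with GFN2-xTB. Around H2 the transition state has an N2-H2 bond order of 0.61 in the transition structure and an H2-O3 bond order of 0.28. Among the carbon-oxygen bonds, the calculation reports a C11-O4 bond order of 1.10 and an O3-C6 bond order of 1.35.

B: That leaves H7.

A: At O4 the computed structures have O4-H7 measuring 1.00 Å at the end of the path and O4-H7 at 1.16 Å in the transition structure. The saddle point carries an O4-H7 bond order of 0.50 and an N7-H7 bond order of 0.37. The geometries place N7-H7 at 1.04 Å at the path's start and N7-H7 at 1.34 Å in the transition state. The guess of 1.30 Å for N7-H7 is 0.04 Å shorter than the calculated value. The potential was built to copy ωB97M-V in def2-TZVPD. A correction fitted to DFT on related steps lowered the energy of the saddle point by three tenths of a kcal/mol. The electronic energies contain no zero-point energy, and a hydrogen moves in this step.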